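Read as drawn, the two reactions are `C/[N+:2]([CH2-:9])=[CH:3]\C.CO[CH:8]=[CH2:1]>>CO[C@@H:8]1[CH2:9][N:2](C)[C@H:3](C)[CH2:1]1` and `C[N+:2](=[CH2:3])[CH2-:9].CO[CH:8]=[CH2:1]>>CO[C@H:8]1[CH2:9][N:2](C)[CH2:3][CH2:1]1`. In both, the dipole has N2 at its middle, with a methyl group on that nitrogen and a methylene end at C9. The alkene partner `[CH2:1]=[CH:8]OC` carries a methoxy group on C8, and C1 is its methylene end. The one change sits at C3 of the dipole: `[CH2-:9]/[N+:2](C)=[CH:3]/C` has a methyl group there, and `[CH2:3]=[N+:2]([CH2-:9])C` has a hydrogen in its place. C3 is itself a reacting atom. C3-C1 forms at that end of the dipole, C9-C8 forms at the other, and a ring of five atoms closes. C3-N2 drops to a single bond and C1-C8 drops to a single bond.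

The forecaster reasoned that a methyl group on a carbon changing its hybridisation should cost energy at the transition state. It thought the group might push density into the dipole, but it judged that effect nearly neutral. The substituted dipole should also have extra stabilization to give up on the way to the transition state. The forecaster concluded that the hydrogen member would have the lower barrier, and it guessed a figure for the gap.

Energies are given in electronic energy at ωB97M-V/def2-TZVP//B3LYP-D3(BJ)/def2-SVP in the gas phase and a barrier is counted from the separated molecules, unless something else is named. On the ordering of the two barriers, the blind forecast that the hydrogen member would have the lower barrier does not hold: the barrier in electronic energy above the separated molecules at ωB97M-V/def2-TZVP//B3LYP-D3(BJ)/def2-SVP in the gas phase for the methyl member, 0.1 kcal/mol, is lower than that for the hydrogen member, 2.8 kcal/mol. The blind forecast of 1.5 kcal/mol for the gap by which the hydrogen member would lie below the other, both barriers taken in electronic energy above the separated molecules at ωB97M-V/def2-TZVP//B3LYP-D3(BJ)/def2-SVP in the gas phase, came out 4.2 kcal/mol too large. Taken as the effect of the methyl group on C3, the barrier in electronic energy above the separated molecules at ωB97M-V/def2-TZVP//B3LYP-D3(BJ)/def2-SVP in the gas phase of the methyl member lies 2.7 kcal/mol below that of the hydrogen member.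

The transition states come next. In each member the reacting atoms form a ring of five atoms, and the arrangement is endo, with methoxy as the reference group. The bond to ask about is C3-C1, formed at the carbon that carries the change, with C9-C8 at the other end of the dipole. At the substituted carbon, C3-C1 at the transition state of the methyl member, 2.45 Å, is shorter than C9-C8, 2.51 Å. With a hydrogen on C3 in place of the methyl group, C9-C8 at the transition state of the hydrogen member, 2.49 Å, is longer than C3-C1, 2.42 Å.

For how far each bond has come, by bond order is meant the Wiberg bond order in the IAO basis, at B3LYP-D3(BJ)/def2-SVP. At the transition state of the methyl member, C3-C1 and C9-C8 are about equally far along, and C3-C1 and C9-C8 are about equally far along at the transition state of the hydrogen member. On the position along the path, the transition state is early in both members. Set side by side, the two members are about the same in the C3-C1 distance, the C9-C8 distance, the mean share of their change in bond order that the two forming bonds have made and the synchronicity, all at the transition state.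

The closed rings `CO[C@H]1C[C@@H](C)N(C)C1` and `CO[C@@H]1CCN(C)C1` end the step, and the reaction energy in electronic energy between the separate, relaxed molecules of the two sides at ωB97M-V/def2-TZVP//B3LYP-D3(BJ)/def2-SVP in the gas phase for the hydrogen member, -70.2 kcal/mol, is higher than that for the methyl member, -74.2 kcal/mol. Finally, the barrier in electronic energy above the separated molecules at B3LYP-D3(BJ)/def2-SVP in the gas phase for the hydrogen member, -0.8 kcal/mol, is higher than that for the methyl member, -2.7 kcal/mol.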